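Bonds to make and bonds to reorder, by atom label, in `C[C:1](=[O:8])[C:9](c1cccnc1)=[C:3]=[O:6].CO[C:4]#[CH:7]>>CO[c:4]1[c:3](=[O:6])[c:9](-c2cccnc2)[c:1](C)[o:8][cH:7]1`. The step drawn here, read from left to right, is a [4+2] cycloaddition of an alpha-oxoketene with an alkyne to a 4H-pyran-4-one. Two bonds form, O8-C7 and C3-C4, and no bond breaks as drawn. Every other change is a change of bond order.

The ketene, `C[C:1](=[O:8])[C:9](c1cccnc1)=[C:3]=[O:6]`, holds four of the reacting atoms in a chain: O8 is double-bonded to C1, C1 is single-bonded to C9, and C9 is double-bonded to C3. C3 also carries O6, which makes C9, C3 and O6 the cumulated ketene unit. Beyond these atoms, C1 bears a methyl group, and C9 bears a pyridine ring, joined through the carbon meta to the ring nitrogen.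

The alkyne, `CO[C:4]#[CH:7]`, is terminal: C7 carries a hydrogen, C4 carries a methoxy group, and C7-C4 is the triple bond. Its two carbons bond to the two ends of the ketene's chain: C7, the hydrogen end, bonds to O8, and C4, the methoxy end, bonds to C3.

Along the chain, O8-C1 drops to a single bond, C1-C9 rises to a double bond, and C9-C3 drops to a single bond. C7-C4 goes from triple to double. C3-O6 is drawn as a double bond on both sides of the arrow.

The product, `CO[c:4]1[c:3](=[O:6])[c:9](-c2cccnc2)[c:1](C)[o:8][cH:7]1`, has one new ring, six-membered, closed by O8-C7 and C3-C4. O8 is now the ring oxygen, C3 is the ring carbonyl carbon, C4 bears the methoxy group next to that carbonyl, and C7 keeps its hydrogen next to O8.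

Counted from the separated molecules: electronic energies, gas phase, geometries from B3LYP-D3(BJ)/def2-SVP throughout. The barrier of this step: 25.6 kcal/mol at B3LYP/def2-SVP; 19.1 kcal/mol at B3LYP-D3(BJ)/def2-SVP; the move, -6.5 kcal/mol. The 47 steps of its class computed alike show -5.9 kcal/mol in the median for that change, eight of ten between -7.9 kcal/mol and -5.5 kcal/mol: this step lies inside that span. What to allow for on a next step of this class computed alike: 2.0 kcal/mol around the barrier at B3LYP/def2-SVP with the class's median added, as in eight of ten or more of these steps. Tried on this step: 19.7 kcal/mol expected, 19.1 kcal/mol found at B3LYP-D3(BJ)/def2-SVP: off by 0.6 kcal/mol, inside the allowance.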